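Begin with what sits on the reacting atoms in this reaction: `Br[C:2]#[N+:7][O-:5].C1CC[C:1](=[S:6])CC1>>Br[C:2]1=[N:7][O:5][C:1]2(CCCCC2)[S:6]1`. As drawn, from left to right, this step is a 1,3-dipolar cycloaddition of a nitrile oxide to a thiocarbonyl group.

What do you see on the left? The nitrile oxide is a small molecule: C2 carries a bromine atom and a triple bond to N7, N7 bears a formal positive charge, and O5, bonded to N7, bears a formal negative charge. Its partner is cyclohexanethione. There, C1 is a member of a six-membered carbon ring, with a methylene group on either side of it, and S6 is joined to C1 by a double bond.

And on the right? You have one molecule, with two new bonds: C2-S6 forms, and O5-C1 forms. What is gone? The triple bond C2-N7 drops to a double bond, and the double bond S6-C1 drops to a single bond. The formal charges on N7 and O5 are gone as well.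

Which ring do you get? Walk from C2 to N7, O5, C1 and S6, and back to C2: that is a five-membered ring. C1 belongs to this ring and to the six-membered carbon ring, which makes it a spiro centre.

A reaction energy is the difference between the separate, relaxed molecules of the two sides; only the level of the energy changes: the geometries are those of B3LYP-D3(BJ)/def2-SVP; electronic energies in the gas phase are used throughout. This step's reaction energy reads -40.1 kcal/mol at B3LYP/def2-SVP and -47.8 kcal/mol at B3LYP-D3(BJ)/def2-SVP: a shift of -7.7 kcal/mol. In this class, with 71 steps counted, the median shift is -6.8 kcal/mol, with eight of ten between -7.9 kcal/mol and -5.3 kcal/mol; this step, one of those counted, lies inside that span. For a further step of this class, take 6.8 kcal/mol off the value at B3LYP/def2-SVP, and the result estimates its reaction energy at B3LYP-D3(BJ)/def2-SVP, give or take 1.5 kcal/mol, as far as that span reaches from the median; what the margin covers is the shift's spread among the counted steps, not the error of either level. For this step the rule yields -40.1 kcal/mol less 6.8 kcal/mol, that is -46.9 kcal/mol, against -47.8 kcal/mol at B3LYP-D3(BJ)/def2-SVP; 0.9 kcal/mol apart, inside the margin. On the same geometries the more reliable ωB97M-V/def2-TZVP gives this step a reaction energy of -55.6 kcal/mol.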